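Which bonds change in `CCC(=O)[N-:4][N+:9](C)=[CH2:7].COC[C:3]#[CH:5]>>CCC(=O)[N:4]1[N:9](C)[CH2:7][CH:5]=[C:3]1COC`, and how does the barrier of this step stand within its class?

As drawn, from left to right, this step is a 1,3-dipolar cycloaddition of an azomethine imine to an alkyne.

Two bonds have to be made, C7-C5 and N4-C3, and none has to be broken outright. C7-N9 drops to a single bond, and the triple bond C5-C3 becomes a double bond. In the azomethine imine, N4 carries the formal negative charge and a propanoyl group. N9, bonded to N4, carries the formal positive charge and a methyl group. C7 is a methylene end with two hydrogens, doubly bonded to N9. The alkyne is terminal: C5 carries one hydrogen, and C3 carries a methoxymethyl group. The methylene carbon C7 therefore joins the alkyne carbon that bears hydrogen, while N4 joins the alkyne carbon that bears the methoxymethyl group. The ring of the product has five atoms, in the order N4, N9, C7, C5, C3.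

The geometries are those optimised in the gas phase, and a solvent model enters by single-point energies on them; every barrier here is an electronic energy at B3LYP-D3(BJ)/def2-SVP; each barrier stands above the separated molecules. For this step the calculation gives a barrier of 6.4 kcal/mol in the gas phase and of 8.5 kcal/mol in a conductor-like polarizable continuum model of acetonitrile, a shift of +2.1 kcal/mol with the change of medium. Among the steps counted for the class, 187 in all, the shift of the barrier has +3.1 kcal/mol as its median and +1.7 kcal/mol to +5.7 kcal/mol as the span of eight in ten; this step, itself counted, lies within that span. For a further step that belongs to this class, the barrier in the gas phase plus 3.1 kcal/mol serves as the estimate of the one in the conductor-like model of acetonitrile; the margin that goes with the estimate is 2.6 kcal/mol (so far does the span reach from its median); the margin is as wide as the shift scatters in the class and says nothing of a model's accuracy; the margin of this class is larger than half of its median shift (2.6 kcal/mol against 3.1 kcal/mol): in eight of ten counted steps the barrier shifts the same way, by +1.7 kcal/mol at one end and +5.7 kcal/mol at the other. This step's barrier by the rule is 6.4 kcal/mol plus 3.1 kcal/mol, which is 9.5 kcal/mol; computed in the conductor-like model of acetonitrile, the barrier is 8.5 kcal/mol, so that 1.0 kcal/mol lies between the two, inside the margin; without the 3.1 kcal/mol of the rule the gap is 2.1 kcal/mol.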